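The two reactants, `C[CH:5](C)[C:3](N)([OH:6])ON` and `C[CH:5](C)[C:3](C)(N)[OH:6]`, carry the same reacting atoms. C3 bears an amino group, the hydroxyl oxygen O6 with its hydrogen H6, and the isopropyl carbon C5. The fourth group on C3 is what varies: an aminooxy group in one member, a methyl group in the other. The change therefore sits directly on an atom that gives up a bond, next to O6 and C5. As drawn, `C[CH:5](C)[C:3](N)(ON)[OH:6]>>NO[C:3](N)=[O:6].C[CH2:5]C` for the aminooxy member, C5-C3 breaks, H6-O6 breaks, C5-H6 forms, and C3-O6 rises to a double bond; propane, `CCC`, is a product of both members, beside `NOC(N)=O` or `CC(N)=O`. At the transition state the reacting atoms form a ring of four atoms.

The forecaster reasoned that the electron pair of the breaking carbon-carbon bond would stay largely on C5, and that C3 would be left short of electrons. A substituent able to feed lone-pair density into C3 should then help. The forecaster argued that the aminooxy oxygen could do this, and that its inductive pull would also make H6 easier to hand over. The methyl group was expected to offer only weak help. The forecaster thought that the carbonyl product flanked by two heteroatoms would be the better stabilised one, and that part of this would be felt at the saddle point. It reasoned that stabilisation of the tetrahedral reactant by the same oxygen would blunt the advantage. On balance the forecaster expected the aminooxy member to have the lower barrier by a moderate margin.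

For the energies, the level is B3LYP-D3/TZVP in the gas phase and the energies are given in electronic energy, unless something else is named; a barrier is counted from the reactant as the data set optimised it on its own. The energies are the RGD1 data set's own, at B3LYP-D3/TZVP; the set assigned each saddle point to its reaction with a trained classifier and reports no path followed from any of them at a DFT level; bond orders and charges are ours, at B3LYP-D3(BJ)/def2-SVP on the data set's geometries. Which member lies where: the blind forecast that the aminooxy member would have the lower barrier does not hold: the barrier in electronic energy at B3LYP-D3/TZVP in the gas phase (above the reactant as the data set optimised it on its own) for the methyl member, 72.0 kcal/mol, is lower than that for the aminooxy member, 74.1 kcal/mol. As for the size of the gap, the blind forecast of 3.0 kcal/mol for the gap by which the aminooxy member would lie below the other, both barriers taken in electronic energy at B3LYP-D3/TZVP in the gas phase (above the reactant as the data set optimised it on its own), came out 5.1 kcal/mol too large. Set from one member to the other, the barrier in electronic energy at B3LYP-D3/TZVP in the gas phase (above the reactant as the data set optimised it on its own) of the aminooxy member lies 2.1 kcal/mol above that of the methyl member.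

The varied group stands on C3. The bond to ask about next is the one between C3 and C5: C3-C5 at the transition state of the methyl member, 2.27 Å, is longer than C5-C3 at the transition state of the aminooxy member, 2.22 Å. For the hydrogen and its two partners, O6-H6 at the transition state of the methyl member, 1.18 Å, and H6-O6 at the transition state of the aminooxy member, 1.17 Å, are about the same, and C5-H6 at the transition state of the methyl member, 1.53 Å, and that bond at the transition state of the aminooxy member, 1.54 Å, are about the same. For what follows, bond orders are Wiberg bond orders in the IAO basis and charges are IAO charges, at B3LYP-D3(BJ)/def2-SVP on the data set's geometries. Within each saddle point, at the transition state of the aminooxy member, C5-H6 is less advanced than C5-C3, and at the transition state of the methyl member, C5-H6 is less advanced than C3-C5. In addition, C3-C5 is further along than O6-H6 at the transition state of the methyl member. On the position of the saddle point, the transition state is central in both members.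

The charges on the four ring atoms come next, beginning with the substituted carbon: the charge on C3 at the transition state of the methyl member, 0.46 e, is more negative than that at the transition state of the aminooxy member, 0.61 e. On its oxygen neighbour, the charge on O6 at the transition state of the aminooxy member, -0.58 e, is more positive than that at the transition state of the methyl member, -0.61 e. At the departing carbon, the charge on C5 at the transition state of the methyl member, -0.35 e, and that at the transition state of the aminooxy member, -0.36 e, are about the same, and for the hydrogen the charge on H6 at the transition state of the methyl member, 0.33 e, and that at the transition state of the aminooxy member, 0.33 e, are about the same. Between the two sides of the step, the reaction energy in electronic energy at B3LYP-D3/TZVP in the gas phase (between the molecules of the two sides, each as the data set optimised it on its own) for the methyl member, -9.0 kcal/mol, and that for the aminooxy member, -8.7 kcal/mol, are about the same.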